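I have one step in front of me: `C1C[C@H]([C@@]2(c3cc([c:3]([O-:7])c(o3)=O)C)OC[C@@H](C)[C@@H]12)C.[CH3:8][Br:2]>>c1([c:3](c(cc(o1)[C@@]12[C@@H]([C@H](C)CO1)CC[C@H]2C)C)[O:7][CH3:8])=O.[Br-:2]`.

On seeing these structures, the forecaster thought of a single backside attack at a methyl carbon. The forecaster pictured O7 attacking C8 along the axis of the carbon-bromine bond, with bromide leaving.

I check the drawing for myself. The ring of the substrate is six-membered, with one ring oxygen and one carbonyl group. O7 bears the negative charge and stands on C3, next to the carbonyl carbon. C8 is the methyl carbon of the bromomethane, bonded to Br2. O7-C8 forms and C8-Br2 breaks. That much is fixed.

The drawing shows a displacement of halide from an alkyl halide by an aryloxide.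

Now I follow the forecaster's reasoning. The forecaster reasoned that the charge on O7 would spread through C3 into the ring and, mistakenly, that it would reach the lactone carbonyl, which is cross-conjugated and cannot take the charge by resonance. The forecaster judged that this spreading would make O7 a considerably weaker nucleophile than a simple alkoxide. The forecaster reasoned that methylation would lose this delocalization, so the driving force should be modest. The barrier would also include the loss of the electrostatic binding between the two partners. The forecaster expected a barrier above that of hydroxide-type nucleophiles and close to that of a phenoxide or a carboxylate. A modest driving force should give a fairly central transition state. The forecaster expected O7-C8 to stand well beyond its length in the product. C8-Br2 should be clearly stretched beyond its length in the reactant.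

Now I turn to the calculation. The origin of both geometries and energies is a neural network potential named OrbMol v2. For everything below, counting starts at the complex of the two partners, with gas-phase electronic energy, unless said otherwise.

I take the height of the step. The computation yields a 13.8 kcal/mol barrier. The blind guess of 16.0 kcal/mol for the barrier lies 2.2 kcal/mol over the calculated value. The path was followed from one initial conformer.

Next I look at the geometry of the saddle point. The computed structure has an angle O7-C8-Br2 of 175° at the transition state.

Then I ask about the bonds. GFN2-xTB provided charges and Wiberg bond orders. The saddle point shows O7-C8 with a bond order of 0.33 in the transition state and C8-Br2 with a bond order of 0.55. Beside them stands C3-O7 with a bond order of 1.32.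

Now the lengths, one bond at a time. I begin with the new bond. In the product I read O7-C8 at 1.44 Å at the end of the path. The saddle point has O7-C8 at 2.00 Å at the saddle. The forecast of 2.00 Å for O7-C8 is exactly the calculated value.

I move to the breaking bond. In the reactant I read C8-Br2 at 1.97 Å in the path's first minimum. The saddle point has C8-Br2 measuring 2.39 Å in the transition state. The forecast of 2.36 Å for C8-Br2 is 0.03 Å shorter than the calculated value. The potential was fitted to ωB97M-V/def2-TZVPD.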